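Let us start where the forecaster started. The forecaster saw two structures, the bonds that change, the level and the medium, and it saw no number of the calculation. We put the step on the board: `CN(C)C(=O)[CH:1]=[N+:9]=[N-:8].CCOC[C:3]#[CH:4]>>CCOC[C:3]1=[CH:4][N:8]=[N:9][C@H:1]1C(=O)N(C)C`.

As drawn, from left to right, this step is a 1,3-dipolar cycloaddition of a diazo compound to an alkyne.

Partner A is `CN(C)C(=O)[CH:1]=[N+:9]=[N-:8]`, which bears C1, N8 and N9, and partner B is `[CH:4]#[C:3]COCC`, which bears C3 and C4. C1 carries the dimethylamide group and is bonded to N9, and N9 is bonded to the terminal N8. C3 carries the ethoxymethyl group, and C4 is the terminal alkyne carbon. C1-C3 and N8-C4 form. The product ring holds five atoms: C1, C3, C4, N8 and N9, with a double bond between C3 and C4 and another between N8 and N9.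

Now we follow the forecaster's reasoning from those drawings. The forecaster reasoned that the amide group on C1 would weaken the nucleophilic character of the dipole. The forecaster thought the alkoxymethyl group on C3 a mild inductive withdrawer. Both partners should then be only modestly polarized, and the barrier from the complex should reflect that. The loss of translational and rotational freedom should raise it further, the forecaster thought, mistakenly counting a cost that is already mostly paid in forming the complex. The forecaster expected the dominant orbital interaction at C1-C3, so it reasoned that this bond would be the more advanced one. N8-C4 should remain noticeably longer. The forecaster reasoned that a strongly exothermic ring closure would place the transition state early.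

With that on the board, we turn to the calculation, which locates a saddle point with a single imaginary frequency of 470i cm-1. The path runs in one stage. We take the carbon-carbon bond from the product side, with C1-C3 measuring 1.50 Å at the product end of the path, and the optimised saddle point has C1-C3 measuring 2.24 Å at the transition state. The forecast of 2.25 Å for C1-C3 was 0.01 Å too long, which counts as a hit. For the other new bond the product has N8-C4 measuring 1.42 Å at the product end of the path, and the saddle point has N8-C4 measuring 2.25 Å at the transition state. The forecast of 2.55 Å for N8-C4 was 0.30 Å too long.

Lengths are one ruler, and we want a second one. The bond orders are of Wiberg's kind, in the IAO basis and the charges are IAO charges, at B3LYP-D3(BJ)/def2-SVP. The saddle point carries a bond order of 0.31 for C1-C3 at the transition state and a bond order of 0.29 for N8-C4. Inside the two partners the same structure has a bond order of 1.28 for C1-N9, a bond order of 2.53 for C3-C4 and a bond order of 2.28 for N9-N8. C1-C3 has covered 31% of the way to its product bond order, and N8-C4 has covered 26% of the way to its product bond order. On average the two forming bonds stand at 28% of their change in bond order. On the question of where the saddle point stands along the path, the blind forecast that the transition state would be early holds: the saddle point is early.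

That leaves the energies, and we fix our convention before writing any of them down. What follows is free energy (low modes after Grimme, 1 M) at ωB97X-D/def2-TZVP on geometries from B3LYP-D3(BJ)/def2-SVP in the gas phase, with each barrier counted from the complex of the two partners, wherever nothing else is named.

What does reaching this geometry cost each partner? The electronic distortion energy of partner B at B3LYP-D3(BJ)/def2-SVP in the gas phase, 13.1 kcal/mol, is smaller than that of partner A, 22.1 kcal/mol.

We also note the two ends of the path. The ring closure carries a -41.0 kcal/mol reaction energy between the minima at the two ends of the path, in free energy (low modes after Grimme, 1 M) at ωB97X-D/def2-TZVP//B3LYP-D3(BJ)/def2-SVP in the gas phase.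

The last question on the board is how high the saddle point stands over the complex. With the saddle point and the minima on both sides kept as optimised at B3LYP-D3(BJ)/def2-SVP, the barrier in free energy (low modes after Grimme, 1 M) above the complex of the two partners in the gas phase comes to 20.6 kcal/mol at B3LYP-D3(BJ)/def2-SVP, 21.3 kcal/mol at B3LYP/6-31G(d), 19.4 kcal/mol at B3LYP-D3(BJ)/6-31G(d), 23.1 kcal/mol at ωB97M-V/def2-TZVP and 25.3 kcal/mol at ωB97X-D/def2-TZVP. The blind forecast of 28.0 kcal/mol for the barrier in free energy (low modes after Grimme, 1 M) above the complex of the two partners at ωB97X-D/def2-TZVP//B3LYP-D3(BJ)/def2-SVP in the gas phase was 2.7 kcal/mol too high.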